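Look at this step with me: `OC1=CCC(/C=C/C(=O)OCC)=C[C@H]1[OH:8].N(C)(c1cc[n+:2](cc1)[C:5](C)=O)C.C(=O)([O-:7])C>>C1[C@H](C(=CCC=1/C=C/C(=O)OCC)O)[O:8][C:5](=O)C.[OH:7]C(C)=O.CN(c1cc[n:2]cc1)C`. The forecaster thought that O8 would attack C5 of the acetyl group while O7 of the acetate would remove H8. The change drawn is an acyl transfer from an acyl pyridinium ion to an alcohol, with a carboxylate taking the proton. The forecaster was given the drawings, the bonds that change, the method and what was asked, but no number.

How high should the barrier be? The forecaster pictured the reactants in the gas phase as a tight ion pair, and it reasoned that this pairing should polarise the hydroxyl group. It argued that O8 should be far more nucleophilic than in an ordinary alcohol and that the acetyl dimethylaminopyridinium should be a very strong electrophile. The forecaster reasoned that neutral products would form from the ions, so the step should be strongly downhill. It expected the barrier to be mainly the cost of reorganising the ion pair, pyramidalising C5 and bringing O8 within bonding distance.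

And the lengths at the saddle point? The forecaster judged that the heavy atoms should sit fairly early there, but it expected a tetrahedral-like centre at C5 to need a well developed O8-C5 bond. It expected O8-C5 to be long beside a finished bond and clearly engaged. The forecaster argued that the acetate would be a strong base in the gas phase, so H8 should have moved substantially toward O7. That shift should stretch O8-H8 well beyond its normal length.

Now to the calculation. Energies are gas-phase electronic energy, measured from the path's first minimum; in that minimum the molecules lie together as one complex. Structures and energies rest on a neural network potential named OrbMol v2. The potential aims to copy ωB97M-V/def2-TZVPD. A small network taught on like steps at the potential's target DFT level adjusted the electronic energies and left the geometries unchanged. How high is the climb? This step has an 8.4 kcal/mol barrier, and the blind forecast of 8.0 kcal/mol for the barrier ended up 0.4 kcal/mol too low. For the whole step you get a reaction energy of -13.5 kcal/mol, between the two end minima, where the products lie together as one complex. The barrier starts from a single conformer and arrangement of the partners, and a lower one is not ruled out.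

Now look inside the saddle point. GFN2-xTB provided the bond orders, of Wiberg's kind. Take the bond to the pyridine nitrogen. The reactant has C5-N2 of length 1.46 Å at the path's reactant end, and the saddle point has C5-N2 of length 1.51 Å at the saddle. Beside that length stands a bond order of 0.86 for C5-N2.

And the attacking oxygen? The saddle point has an O8-C5 length of 2.08 Å at the transition state, and the forecast of 1.75 Å for O8-C5 came out 0.33 Å too short. Here you read a bond order of 0.26 for O8-C5. The product shows O8-C5 at 1.37 Å at the end of the path.

Where is the proton? On the acetate side, the saddle point gives you H8-O7 measuring 1.12 Å at the transition state and a bond order of 0.54 for H8-O7. The product has H8-O7 of length 0.98 Å at the end of the path. On the alcohol side, the reactant has O8-H8 measuring 1.01 Å at the start of the path. The saddle point carries a bond order of 0.29 for O8-H8. The same picture has an O8-H8 length of 1.32 Å at the saddle point, and the forecast of 1.20 Å for O8-H8 was 0.12 Å too short. Zero-point energy is missing from the electronic energies, while a hydrogen moves in this step. The drawing leaves out a hydrogen bond from a hydroxyl hydrogen that stays on its atom to O8, present at all three points. At the end of this path the pyridine has left the carbon; a shallow tetrahedral adduct on the way is not ruled out at the reference level.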